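Start with what you can read off the drawing: `CC(C)(C)/[CH:8]=[CH:2]/[CH2:6][N:1]=[N+:3]=[N-:4]>>CC(C)(C)[C@@H:8]([CH:2]=[CH2:6])[N:4]=[N+:3]=[N-:1]`. What sits on the reacting atoms? C8 carries a tert-butyl group and one hydrogen, and it is doubly bonded to C2. C2 is joined to C6, a methylene carbon, and C6 holds the azide chain through N1, with N3 in the middle and N4 at the open end. What has changed on the right-hand side? N4 now sits on C8, beside the tert-butyl group, and C6 has become a terminal methylene. N4-C8 forms and N1-C6 breaks. C6-C2 rises to a double bond, and C2-C8 drops to a single bond.

The step drawn here, read from left to right, is a [3,3]-sigmatropic shift of an allylic azide (Winstein rearrangement).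

Where do the energies come from? The saddle point and the minima on both sides were optimised at B3LYP-D3(BJ)/def2-SVP, and every other level you meet today is a single-point energy on those structures. Two questions stay open. How high is this saddle point at each level? And how far does the number differ from one level to the next?

Unless something else is named, an energy here is an electronic energy at B3LYP-D3(BJ)/def2-SVP in the gas phase, and a barrier is counted from the reactant at its lowest located minimum. The step has a barrier in electronic energy above the reactant at its lowest located minimum at B3LYP-D3(BJ)/def2-SVP in the gas phase that comes to 23.5 kcal/mol.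

Now take the other levels one at a time. The calculation assigns the step a barrier in electronic energy above the reactant at its lowest located minimum at B3LYP/def2-SVP//B3LYP-D3(BJ)/def2-SVP in the gas phase that comes to 26.6 kcal/mol. Next comes a barrier in electronic energy above the reactant at its lowest located minimum at PBE0-D3(BJ)/def2-SVP//B3LYP-D3(BJ)/def2-SVP in the gas phase that comes to 26.8 kcal/mol. Then you meet a barrier in electronic energy above the reactant at its lowest located minimum at ωB97X-D/def2-SVP//B3LYP-D3(BJ)/def2-SVP in the gas phase that comes to 30.0 kcal/mol. Last in the line stands a barrier in electronic energy above the reactant at its lowest located minimum at ωB97M-V/def2-TZVP//B3LYP-D3(BJ)/def2-SVP in the gas phase that comes to 26.3 kcal/mol.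

What about the two ends of the step? Reactant and product are separated by a reaction energy in electronic energy between the separate, relaxed molecules of the two sides at B3LYP-D3(BJ)/def2-SVP in the gas phase that comes to 0.1 kcal/mol. The next entry is a reaction energy in electronic energy between the separate, relaxed molecules of the two sides at B3LYP/def2-SVP//B3LYP-D3(BJ)/def2-SVP in the gas phase that comes to 1.8 kcal/mol. After it you have a reaction energy in electronic energy between the separate, relaxed molecules of the two sides at PBE0-D3(BJ)/def2-SVP//B3LYP-D3(BJ)/def2-SVP in the gas phase that comes to 0.2 kcal/mol. Then comes a reaction energy in electronic energy between the separate, relaxed molecules of the two sides at ωB97X-D/def2-SVP//B3LYP-D3(BJ)/def2-SVP in the gas phase that comes to -0.1 kcal/mol. The line closes with a reaction energy in electronic energy between the separate, relaxed molecules of the two sides at ωB97M-V/def2-TZVP//B3LYP-D3(BJ)/def2-SVP in the gas phase that comes to -0.3 kcal/mol.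

Back to the barrier, and to your second question, with the levels in the same order. Set against B3LYP-D3(BJ)/def2-SVP, B3LYP/def2-SVP//B3LYP-D3(BJ)/def2-SVP raises the barrier, counted from the reactant at its lowest located minimum, by 3.1 kcal/mol, both in electronic energy in the gas phase. For the next level, set against B3LYP-D3(BJ)/def2-SVP, PBE0-D3(BJ)/def2-SVP//B3LYP-D3(BJ)/def2-SVP raises the barrier, counted from the reactant at its lowest located minimum, by 3.3 kcal/mol, both in electronic energy in the gas phase. Third in line, set against B3LYP-D3(BJ)/def2-SVP, ωB97X-D/def2-SVP//B3LYP-D3(BJ)/def2-SVP raises the barrier, counted from the reactant at its lowest located minimum, by 6.5 kcal/mol, both in electronic energy in the gas phase. And for the last one, set against B3LYP-D3(BJ)/def2-SVP, ωB97M-V/def2-TZVP//B3LYP-D3(BJ)/def2-SVP raises the barrier, counted from the reactant at its lowest located minimum, by 2.8 kcal/mol, both in electronic energy in the gas phase.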